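In `C[c:11]1[n:1][n:8][cH:4][n:7][n:2]1.CS[C:10]#[CH:5]>>CS[C:10]1=[CH:5][C@:11]2(C)[N:1]=[N:8][C@H:4]1[N:7]=[N:2]2`, do C11-C5 and C4-C10 have to be made, and does any bond have to be broken?

The step drawn here, read from left to right, is a Diels-Alder reaction of an azine with an alkyne. Both of those bonds have to be made, and no bond breaks in the drawing. Begin with the two molecules on the left. The azine is a methyl-substituted tetrazine, a six-membered ring of four nitrogen atoms and two carbon atoms. Its two carbons, C11 and C4, stand opposite each other, with the nitrogen pair N1 and N8 on one side and the pair N2 and N7 on the other. C11 carries the methyl group and C4 carries a hydrogen. The alkyne is terminal, with C5-C10 as its triple bond: C10 carries a methylthio group through sulfur, and C5 carries a hydrogen. On the right stands one molecule, a bridged bicycle with C11 and C4 as its bridgeheads, joined by three bridges of two atoms each. Both bridgeheads are drawn as stereocentres. The hydrogen-bearing C5 is bonded to the methyl-bearing C11, and the methylthio-bearing C10 is bonded to the hydrogen-bearing C4. C5-C10 drops to a double bond, N1-N8 and N2-N7 each rise to a double bond, and C11-N1, C11-N2, N7-C4 and N8-C4 each drop to a single bond.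

Both reaction energies are differences between the separate, relaxed molecules of the two sides, product side less reactant side; the level is B3LYP-D3(BJ)/def2-SVP in the gas phase, for geometries and harmonic frequencies too; throughout this class two molecules become one. For this step the calculation gives a reaction energy of -41.8 kcal/mol in electronic energy and of -38.2 kcal/mol with zero-point energy: its correction is +3.6 kcal/mol. The correction is a change in zero-point energy, the energy that every vibration keeps even at absolute zero: one molecule made from two has more vibrations than the two had together. For the 30,156 computed steps of whatever class in which two molecules become one, the largest with 28 non-hydrogen atoms, the median of the corrections is +4.5 kcal/mol and four in five fall between +3.4 kcal/mol and +5.6 kcal/mol; without a class to go by, the rule by the count of molecules gives the estimate: the electronic reaction energy plus 4.5 kcal/mol, with a margin of 1.1 kcal/mol. That margin comes from the classes counted, most of them cycloadditions, and holds less often outside them. For the 182 steps counted in this class alone the correction has a median of +3.5 kcal/mol and spans +3.0 kcal/mol to +3.9 kcal/mol in four cases of five; this step lies inside that range. Knowing the class sharpens the estimate: add 3.5 kcal/mol to the electronic reaction energy of a further step to reach the one with zero-point energy, margin 0.5 kcal/mol, that range's farthest reach from its median, which covers at least four in five of the counted steps; neither margin says how accurate a reaction energy is at this level: each measures the spread of the correction. Worked on this step, the rule by the count of molecules gives -37.3 kcal/mol; the calculation has -38.2 kcal/mol; the two lie 0.9 kcal/mol apart, inside the count's margin of 1.1 kcal/mol. By the class's median, -41.8 kcal/mol plus 3.5 kcal/mol, the estimate for this step is -38.3 kcal/mol: a gap of 0.1 kcal/mol to the computed -38.2 kcal/mol, inside the class's margin of 0.5 kcal/mol; the nearer estimate is the class's.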